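`CO[c:7]1[cH:9][cH:8]c(=O)o[cH:1]1.C[C:3]#[CH:5]>>CO[C:7]1=[CH:9][C@@H:8]2C(=O)O[C@H:1]1[C:3](C)=[CH:5]2`

`CO[c:7]1[cH:9][cH:8]c(=O)o[cH:1]1.c1csc([C:3]#[CH:5])c1>>CO[C:7]1=[CH:9][C@H:8]2C(=O)O[C@@H:1]1[C:3](c1cccs1)=[CH:5]2`

As drawn, from left to right, either reaction is a Diels-Alder reaction of a 2-pyrone with an alkyne.

The same pyrone sits in the methyl member and the 2-thienyl member, and the same bonds change in each. The pyrone is a six-membered ring of five carbons and one oxygen, a lactone with its carbonyl carbon bonded to that ring oxygen. C8 stands next to the carbonyl carbon and C1 next to the ring oxygen; C9 and C7 link those two atoms around the other side of the ring, and C7 carries a methoxy group. The partner in each case is a terminal alkyne: C5 carries a hydrogen, and C3 carries the group that differs. Two bonds form, C8-C5 and C1-C3, and no bond breaks as drawn. Within the pyrone ring, C8-C9 drops to a single bond, C7-C1 drops to a single bond and C9-C7 rises to a double bond. In the alkyne, C5-C3 drops to a double bond. The group on C3 is a methyl group in the methyl member and a thiophene ring, joined through the carbon next to its sulfur, in the 2-thienyl member. It sits directly on an atom that gains a bond, and it stays there in the product. Each product is a bicyclic lactone with C8 and C1 as bridgeheads, linked by three bridges: the lactone's carbonyl carbon and oxygen, C9 and C7 with the methoxy group, and C5 and C3 with the varied group.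

Electronic energy and the gas phase apply to every barrier here; both levels use one set of geometries, optimised at B3LYP-D3(BJ)/def2-SVP; which barrier is the lower is said only for gaps over 1.0 kcal/mol; for either member a barrier is the height above the separated molecules.

At B3LYP-D3(BJ)/def2-SVP the barrier is 19.2 kcal/mol for the methyl member and 17.6 kcal/mol for the 2-thienyl member: the 2-thienyl member has the lower barrier, by 1.6 kcal/mol.

For the methyl member the barrier at B3LYP-D3(BJ)/def2-TZVP is 22.1 kcal/mol, for the 2-thienyl member it is 21.1 kcal/mol: 1.0 kcal/mol apart, and so too close to call.

Set against B3LYP-D3(BJ)/def2-SVP, B3LYP-D3(BJ)/def2-TZVP moves the methyl member's barrier by +2.9 kcal/mol and the 2-thienyl member's by +3.5 kcal/mol; the gap, the 2-thienyl member's barrier less the methyl member's, goes from -1.6 kcal/mol to -1.0 kcal/mol: a move of 0.6 kcal/mol.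

Across 533 counted pairs of 315 reactions in this class, barriers move by 3.7 kcal/mol in the median, gaps by 0.5 kcal/mol, each taken without its sign; in eight of ten pairs the gap moves by 1.0 kcal/mol at most; among the 344 pairs with a called gap at B3LYP-D3(BJ)/def2-SVP the order is the same at B3LYP-D3(BJ)/def2-TZVP for 296, the other way round for none and too close to call for 48; this pair is among those counted.

Where a further pair of the class comes in, the gap at B3LYP-D3(BJ)/def2-TZVP is usually found within 1.0 kcal/mol of the gap at B3LYP-D3(BJ)/def2-SVP; against a gap's 0.5 kcal/mol, a barrier's own median move is 3.7 kcal/mol: twice as much or more; what is counted is what the change of level does to a pair's gap, not the error of either level.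

Here the gap moves by 0.6 kcal/mol, which is within the allowance of 1.0 kcal/mol; the pair's order, called at B3LYP-D3(BJ)/def2-SVP, comes too close to call at B3LYP-D3(BJ)/def2-TZVP.

How often such an estimate holds was counted on some computed cases of the class; for further cases it may hold less often.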